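`C[O:6][C@@:1]1(CC2CCCC2)[N:7]=[N:9]1`

C1-N7 and C1-N9 are the two bonds that have to break in `C[O:6][C@@:1]1(CC2CCCC2)[N:7]=[N:9]1>>C[O:6][C:1]CC1CCCC1.[N:7]#[N:9]`. As drawn, from left to right, this step is a loss of dinitrogen from a diazirine to a carbene. What do you see in the reactant, `C[O:6][C:1]1(CC2CCCC2)[N:7]=[N:9]1`? C1, N7 and N9 make up a three-membered ring, and a double bond joins N7 to N9. Both bonds that break run from C1, one to each nitrogen of that ring. What else sits on C1? Two groups do: a methoxy group, attached through its oxygen O6, and a methylene carbon that links C1 to a cyclopentane ring. C1 bears no hydrogen. Where do the two nitrogens end up? They end up in `[N:7]#[N:9]`, a separate molecule, and N7-N9 rises to a triple bond. And what remains at the carbon? You get `C[O:6][C:1]CC1CCCC1`, in which C1 has two neighbours, O6 and the methylene carbon, and is the carbene carbon of the class named above.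

Every barrier is taken from the reactant at its lowest located minimum; nothing was optimised in a solvent model: the gas-phase geometries are kept, and the energy in such a model is computed on them as they are; all barriers rest on electronic energies from B3LYP-D3(BJ)/def2-SVP. This step's barrier stands at 27.3 kcal/mol in a conductor-like polarizable continuum model of acetonitrile and at 27.5 kcal/mol in the SMD (solvation model based on density) continuum model of acetonitrile; that makes a shift of +0.2 kcal/mol. In the class as counted, 105 steps, the shift of the barrier has +0.6 kcal/mol as its median and +0.1 kcal/mol to +1.0 kcal/mol as the span of eight in ten; this step is one of the counted; it lies within that span. Turning to a further step of this class, the estimate of the barrier in the SMD model of acetonitrile is the value in the conductor-like model of acetonitrile plus 0.6 kcal/mol; that estimate has a margin of 0.5 kcal/mol, the span's greatest distance from the median; the margin is on the shift alone, not on how true either model is; with 0.5 kcal/mol of margin on 0.6 kcal/mol, eight cases of ten share the sign of the shift, while its size runs from +0.1 kcal/mol to +1.0 kcal/mol. This step's barrier by the rule is 27.3 kcal/mol plus 0.6 kcal/mol, which is 27.9 kcal/mol; the calculation in the SMD model of acetonitrile gives 27.5 kcal/mol, and that leaves 0.4 kcal/mol, inside the margin; with nothing added the gap would be 0.2 kcal/mol: on this step the rule does worse than leaving the barrier as it is.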